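`COC(=O)[C:5]1=[C:9]([N+](=O)[O-])[C@H:1]2O[C@@H:2]1[CH:3]=[CH:6]2`

C1-C6 and C2-C3 have to break in `COC(=O)[C:5]1=[C:9]([N+](=O)[O-])[C@H:1]2O[C@@H:2]1[CH:3]=[CH:6]2>>COC(=O)[c:5]1[c:9]([N+](=O)[O-])[cH:1]o[cH:2]1.[CH:6]#[CH:3]`, but which bonds are new on the product side, and what is each molecule in the drawing?

As drawn, from left to right, this step is a retro-Diels-Alder loss of an alkyne from a 7-oxanorbornadiene to a furan.

Start with the reactant, `COC(=O)[C:5]1=[C:9]([N+](=O)[O-])[C@@H:1]2[CH:6]=[CH:3][C@H:2]1O2`. Its six-membered carbon ring runs through C1, C9, C5, C2, C3 and C6, and one oxygen atom bridges C1 and C2. The ring has two double bonds, C9-C5 and C3-C6. The methyl ester group sits on C5 and the nitro group on C9, while C1, C2, C3 and C6 each carry one hydrogen.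

Two molecules stand on the product side. The furan `COC(=O)[c:5]1[cH:2]o[cH:1][c:9]1[N+](=O)[O-]` has a five-membered ring made of the oxygen, C1, C9, C5 and C2, with the ester group on C5 and the nitro group on the neighbouring C9. The other product, `[CH:6]#[CH:3]`, is acetylene, built from C3 and C6.

No two atoms that are apart in the reactant become bonded in the products. The new bonding lies between atoms already joined. With the furan drawn with alternating bonds, C1-C9 rises to a double bond, C5-C2 rises to a double bond and C9-C5 drops to a single bond. The double bond C3-C6 becomes the triple bond of acetylene.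

Both levels are run on one set of geometries, from B3LYP-D3(BJ)/def2-SVP; each reaction energy is taken between the separate, relaxed molecules of the two sides; electronic energies in the gas phase are used throughout.

This step's reaction energy reads 16.3 kcal/mol at B3LYP-D3(BJ)/def2-SVP and 11.9 kcal/mol at B3LYP-D3(BJ)/def2-TZVP: the reaction energy shifts by -4.4 kcal/mol.

For this class (242 counted steps), the median shift is -4.5 kcal/mol, with eight of ten between -6.1 kcal/mol and -3.8 kcal/mol; this step, one of those counted, lies inside that span.

On a further step of the class, the class's rule gives its reaction energy at B3LYP-D3(BJ)/def2-TZVP as the one at B3LYP-D3(BJ)/def2-SVP less 4.5 kcal/mol; the margin is 1.6 kcal/mol (how far the span above reaches from its median); such a margin covers the move from one level to the other and says nothing of the error left at the second.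

This step by the rule: 16.3 kcal/mol less 4.5 kcal/mol comes to 11.8 kcal/mol, against 11.9 kcal/mol at B3LYP-D3(BJ)/def2-TZVP, 0.1 kcal/mol away, inside the margin.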